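On both sides of the step we draw the same bonds: every atom keeps its partners, the rings stay whole, and only the turn about a single bond between two rings separates start from end. The neural network potential OrbMol v2 gave energies and geometries alike. We take three molecules to the board and read each one around its axis, atom by atom, before we touch an energy.

The first is `c1ccc(-c2c[n:3]3c(n2)s[cH:1][c:2]3-[c:4]2[c:7]([Cl:6])ccc[cH:8]2)cc1`, molecule A, where a chlorophenyl ring hangs from the thiazole half of a fused imidazole and thiazole, and a phenyl group rides on the imidazole half. Next to the axis of molecule A, C7 bears a chlorine, C8 bears a hydrogen, N3 belongs to a fused ring and C1 bears a hydrogen. Going through the plane brings C7 of molecule A past C1 and C8 past N3.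

The second is `Cc1c2c([c:15](Cl)[c:9](-[c:10]3[cH:12]c(F)cc4cc[nH:11][c:16]43)[cH:13]1)[C@@H](C)CC(C)(C)N2`, molecule B, where an indole with a fluorine on its benzene half joins, through that same half, a benzene ring fused to a saturated ring that holds the amine nitrogen and three methyl groups. Next to the axis of molecule B, C16 belongs to a fused ring, C12 bears a hydrogen, C15 bears a chlorine and C13 bears a hydrogen. Going through the plane brings C16 of molecule B past C13 and C12 past C15.

The third is `COc1cccc(/C=C/C(=O)O[CH2:19][c:18]2c(=O)[nH]c3ccc(Cl)c[c:22]3[c:20]2-[c:21]2[cH:17]ccc[c:23]2Cl)c1`, molecule C, a chlorinated quinolinone that holds a chlorophenyl ring on C20 and whose side chain ends in a methoxycinnamate ester. Around C20-C21 of molecule C, C23 bears a chlorine, C17 bears a hydrogen, C18 bears a methylene carbon and C22 belongs to a fused ring. At the saddle point C18 of molecule C faces C17 and C22 faces C23.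

Across the three drawings, each ring brings two flanking atoms to the axis, and each flanking atom meets a partner on the other ring. Each shows the passage of two joined aromatic rings through one plane. In all three, one ring carries a chlorine on one flank and a hydrogen on the other. What changes is the partner ring: A offers the thiazole ring, B the benzene half of the indole, and C the lactam ring of the quinolinone. How do the barriers rank across the three?

We start with the angles. The twist about C4-C2 of molecule A reads 0° at the saddle point, against about 50° at the start and about 50° at the end. At the saddle point the angle between the two ring planes of molecule B comes to 5°; it is about 65° at the start and about 65° at the end. The twist of one ring against the other of molecule C reads 16° at the saddle point, against about 75° at the start and about 85° at the end. Now we look along the edges where the ring atoms pass. On the edge where C7 of molecule A faces C1, the closest contact at the saddle point is Cl6···H1 at 2.33 Å. On the edge where C16 of molecule B faces C13, the closest contact at the saddle point is H11···H13 at 1.59 Å. On the edge where C18 of molecule C faces C17, the closest contact at the saddle point is H19···H17 at 1.95 Å. The potential learned to reproduce ωB97M-V/def2-TZVPD energies and forces. With the geometry on the board, we turn to the numbers that answer our question. The measure is electronic energy in the gas phase, the zero the first minimum. We write down a 7.6 kcal/mol barrier for molecule A and a 16.8 kcal/mol barrier for molecule B. Beside them we write a climb of 36.3 kcal/mol to the saddle point for molecule C. One starting conformer of each molecule was followed. End minus start of molecule A is 0.0 kcal/mol, too little to call one the lower. In each molecule one way over the top was computed, and more may exist. End minus start of molecule B is 0.2 kcal/mol, too little to call one the lower. The molecules differ far from the axis too, and the barriers include those differences. End minus start of molecule C comes to 0.9 kcal/mol, and the two count as level. The barriers rise in the order molecule A, molecule B, molecule C.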